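The groups on and next to the reacting atoms can be read off the labelled equation `O=c1o[cH:1][c:4](C(F)(F)F)[cH:8][cH:7]1.O=[N+]([O-])c1ccc([C:3]#[CH:6])cc1>>O=C1O[C@H:1]2[C:4](C(F)(F)F)=[CH:8][C@@H:7]1[C:3](c1ccc([N+](=O)[O-])cc1)=[CH:6]2`. As drawn, from left to right, this step is a Diels-Alder reaction of a 2-pyrone with an alkyne. The pyrone is a six-membered ring of five carbons and one oxygen, and it contains a lactone: the ring oxygen is bonded to the carbonyl carbon and to C1. The other four ring carbons run C1, C4, C8, C7, and C7 is bonded to the carbonyl carbon. C1 bears a hydrogen and the ring oxygen. C4 bears the trifluoromethyl group. C8 bears a hydrogen. C7 bears a hydrogen and stands next to the carbonyl group. As drawn, the ring has double bonds at C1-C4 and C7-C8 and a single bond at C4-C8. The second molecule is a terminal alkyne with the triple bond C3-C6. C3 bears a phenyl ring with a nitro group in the para position, and C6 bears a hydrogen. Two bonds form between the molecules: C7-C3 forms, and C1-C6 forms. The new bond at C7 therefore links the ring carbon next to the carbonyl group to the alkyne carbon bearing the phenyl ring, and the new bond at C1 links the ring carbon next to the ring oxygen to the terminal alkyne carbon. In the same step, C1-C4 drops to a single bond, C7-C8 drops to a single bond, C4-C8 rises to a double bond, and C3-C6 drops to a double bond. New in the bicyclic product is a six-membered carbocycle of C1, C4, C8, C7, C3 and C6, bridged between C1 and C7 by the ring oxygen and the carbonyl carbon; C1 and C7 each now bear a hydrogen and three further single bonds. Both barriers count from the separated molecules, at B3LYP-D3(BJ)/def2-SVP, with geometries and harmonic frequencies of that level, as ideal gases at 298.15 K and 1 atm each; in this class two molecules meet at the saddle point. From electronic to Gibbs free energy a barrier adds three changes: zero-point energy, thermal enthalpy, and entropy times minus the temperature. The barrier goes from 15.9 kcal/mol in electronic energy to 28.2 kcal/mol in free energy: by +12.3 kcal/mol. Two molecules become one unit at the saddle point, so free motion turns into vibration: the entropy term alone comes to +12.1 kcal/mol. Over 157 counted reactions of the class: a median of +13.5 kcal/mol, +12.4 kcal/mol to +14.8 kcal/mol for four in five; here it lies under that range. A margin of 1.3 kcal/mol around the electronic barrier plus 13.5 kcal/mol took in at least four in five of these reactions: keep it for a further reaction. For this reaction the sum is 29.4 kcal/mol, the computed barrier 28.2 kcal/mol: a gap of 1.2 kcal/mol, inside the margin; the margin is the longer of that range's two sides from the median, so a reaction beyond the end nearer the median can still lie inside it.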